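`COc1cccc([CH2:8][CH2:2][S@+:5](C)[CH2-:6])c1`

Start with the drawing, which has an aryl ring on C8 and a sulfonium sulfur, S5, on C2: `COc1cccc([CH2:8][CH2:2][S@+:5](C)[CH2-:6])c1>>C[S:5][CH3:6].COc1cccc([CH:8]=[CH2:2])c1`.

As drawn, from left to right, this step is an alpha',beta elimination of a free sulfonium ylide over five centres, the ylide carbon taking the beta hydrogen, giving an alkene and a sulfide.

For my own reference, the reactant is one molecule, `[CH2-:6][S@@+:5](C)[CH2:2][CH2:8]c1cccc(OC)c1`. S5 carries a formal plus charge and three carbons: a methyl group, C2, and the ylide carbon C6, which has a formal minus charge. S5 is drawn with a defined configuration. C2 is a methylene joined to C8, and C8 is a methylene too, holding H8 and one other hydrogen. The aryl ring is six-membered, and its methoxy group stands meta to C8. H8 passes from C8 to C6: H8-C6 forms and H8-C8 breaks. C2-S5 breaks as well, and C8-C2 rises to a double bond. One product is `C[S:5][CH3:6]`, with S5 neutral and two methyl groups on it, one of them holding C6 and H8. The other product is the alkene `[CH2:2]=[CH:8]c1cccc(OC)c1`, with the aryl ring on C8 and C2 as its terminal carbon. Neither product carries a formal charge.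

The zero of every barrier is the reactant at its lowest located minimum; barriers are told in electronic energy, at B3LYP-D3(BJ)/def2-SVP; a solvent model enters by single points alone, on the geometries optimised in the gas phase.

The barrier of this step is 9.5 kcal/mol in the gas phase, 9.8 kcal/mol in a conductor-like polarizable continuum model of acetonitrile; the shift with the change of medium is +0.3 kcal/mol.

In the class as counted, 62 steps, the barrier shifts by a median of +1.2 kcal/mol, in eight of ten steps by +0.3 kcal/mol to +2.2 kcal/mol; this step, itself counted, lies at the lower edge of that span.

As for a further step of this class, its barrier in the gas phase plus 1.2 kcal/mol stands for the one in the conductor-like model of acetonitrile; the margin on that is 1.0 kcal/mol, the span's greatest distance from the median; that margin is on the change of medium alone; the margin of this class is larger than half of its median shift (1.0 kcal/mol against 1.2 kcal/mol): in eight of ten counted steps the barrier shifts the same way, by +0.3 kcal/mol at one end and +2.2 kcal/mol at the other, so the class gives the direction and not the size.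

With this step's own numbers the rule reads 9.5 kcal/mol plus 1.2 kcal/mol, or 10.7 kcal/mol; in the conductor-like model of acetonitrile the calculation finds 9.8 kcal/mol, and that leaves 0.9 kcal/mol, inside the margin; with nothing added the gap would be 0.3 kcal/mol: on this step the rule does worse than leaving the barrier as it is. This step's gas-phase barrier is better taken from ωB97M-V/def2-TZVP, which on the same geometries gives 16.8 kcal/mol.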